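I start with the molecules as drawn. The first is `c1ccc([C:3]#[N+:5][S-:7])cc1`. A phenyl ring sits on C3. C3 is triple-bonded to N5, N5 carries the formal plus charge, and S7 at the far end carries the formal minus charge. The second is `C[C:9](C)=[CH2:8]`. C8 is a bare methylene end. C9 carries two methyl groups. C8 and C9 share the double bond.

Now the fork. Each end of the first molecule must find one alkene carbon, and there are two ways to pair them. One pairing is `c1ccc([C:3]#[N+:5][S-:7])cc1.C[C:9](C)=[CH2:8]>>C[C:9]1(C)[S:7][N:5]=[C:3](c2ccccc2)[CH2:8]1`. Here C3-C8 and S7-C9 form. That is the substituted carbon at sulfur path. The other pairing is `c1ccc([C:3]#[N+:5][S-:7])cc1.C[C:9](C)=[CH2:8]>>C[C:9]1(C)[C:3](c2ccccc2)=[N:5][S:7][CH2:8]1`. Here C3-C9 and S7-C8 form. That is the substituted carbon at carbon path. Either way the drawn product is a five-membered ring. In both drawings C8-C9 drops to a single bond, and C3-N5 goes from triple to double.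

What would one expect from the structures alone? The forecaster reasoned that the filled orbital of the alkene would lean toward C8. It reasoned that the empty orbital of the other molecule would sit mainly on C3. The forecaster expected that matching these two would pair C3 with C8 and leave S7 for C9. It thought that the two methyl groups would press against the phenyl ring if C9 came up to C3. It judged that sulfur would form a long bond and would tolerate the substituted neighbour. The forecaster expected that the substituted carbon at sulfur path would have the lower barrier. It expected that the two barriers would stand clearly apart.

I fix the convention now: unless the sentence names something else, read every energy as electronic energy at ωB97M-V/def2-TZVP on geometries from B3LYP-D3(BJ)/def2-SVP in the gas phase and every barrier as measured from the separated molecules. As to the order of the two barriers, the blind forecast that the substituted carbon at sulfur path would have the lower barrier holds: the barrier in electronic energy above the separated molecules at ωB97M-V/def2-TZVP//B3LYP-D3(BJ)/def2-SVP in the gas phase on the substituted carbon at carbon path, 13.7 kcal/mol, is higher than that on the substituted carbon at sulfur path, 11.4 kcal/mol. On the size of the separation, the blind forecast of 3.5 kcal/mol for the gap by which the substituted carbon at sulfur path would lie below the other, both barriers taken in electronic energy above the separated molecules at ωB97M-V/def2-TZVP//B3LYP-D3(BJ)/def2-SVP in the gas phase, came out 1.2 kcal/mol too large, which counts as a hit. In the calculation, the barrier in electronic energy above the separated molecules at ωB97M-V/def2-TZVP//B3LYP-D3(BJ)/def2-SVP in the gas phase of the substituted carbon at sulfur path lies 2.3 kcal/mol below that of the substituted carbon at carbon path. The substituted carbon at sulfur path is favoured over the substituted carbon at carbon path, of the paths computed. I also check the method used for the geometries: the barrier in electronic energy above the separated molecules at B3LYP-D3(BJ)/def2-SVP in the gas phase on the substituted carbon at sulfur path, 6.3 kcal/mol, is lower than that on the substituted carbon at carbon path, 9.9 kcal/mol.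

I turn to the products. The reaction energy in electronic energy between the separate, relaxed molecules of the two sides at ωB97M-V/def2-TZVP//B3LYP-D3(BJ)/def2-SVP in the gas phase on the substituted carbon at carbon path, -47.3 kcal/mol, is higher than that on the substituted carbon at sulfur path, -50.9 kcal/mol.

Next, the transition states. I need a scale for the bonds and atoms: bond orders are Wiberg bond orders in the IAO basis and charges are IAO charges, at B3LYP-D3(BJ)/def2-SVP. I take the substituted carbon at sulfur path now. C3-C8 stands at 29% of its change in bond order at the transition state of the substituted carbon at sulfur path, and S7-C9 stands at 22% of its change in bond order. Then I take the substituted carbon at carbon path. C3-C9 stands at 29% of its change in bond order at the transition state of the substituted carbon at carbon path, and S7-C8 stands at 33% of its change in bond order. S7-C8 and C3-C9 are about equally far along at the transition state of the substituted carbon at carbon path. The transition state is early in both paths.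

Now the charges, one path at a time. The substituted carbon at sulfur path shows a charge of 0.11 e on C3 at the transition state of the substituted carbon at sulfur path, a charge of -0.33 e on C8 and a charge of 0.07 e on C9. The substituted carbon at carbon path shows a charge of 0.09 e on C3 at the transition state of the substituted carbon at carbon path, a charge of -0.29 e on C8 and a charge of 0.00 e on C9. Sulfur remains. The charge on S7 at the transition state of the substituted carbon at carbon path, 0.05 e, is more positive than that at the transition state of the substituted carbon at sulfur path, -0.01 e.

Does the charge on S7 at the transition state go along with the barrier in this pair?

In this pair the lower barrier in electronic energy above the separated molecules at ωB97M-V/def2-TZVP//B3LYP-D3(BJ)/def2-SVP in the gas phase goes with the more negative charge on S7 at the transition state.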